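Which groups sit on and next to the reacting atoms of `C[S@:4]([CH2:1][C:7](c1ccco1)=[CH2:3])=[O:2]>>C[S:4][O:2][CH2:3][C:7](c1ccco1)=[CH2:1]`? Sulfur S4 of the reactant carries a methyl group, the oxygen O2 and the methylene carbon C1. C1 is joined to C7, and C7 carries a furan ring and a double bond to the terminal methylene carbon C3. The three carbons C1, C7 and C3 make up the allylic unit, with sulfur at its C1 end and a bare methylene at its C3 end.

The step drawn here, read from left to right, is a [2,3]-sigmatropic rearrangement of an allylic sulfoxide or selenoxide (the Mislow-Evans type).

What does the furan ring contribute to the bond changes as drawn? It is attached to C7 through the ring carbon next to the ring oxygen, and none of its bonds changes in this step. The methyl group also stays where it is, on S4.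

Which bonds change? C1-S4 breaks and C3-O2 forms. In the allylic unit, C3-C7 drops to a single bond and C7-C1 rises to a double bond. S4-O2 drops to a single bond.

How are the reacting atoms arranged at the saddle point? S4, O2, C3, C7 and C1 form a ring of five atoms there.

What is new in the product, `[CH2:1]=[C:7]([CH2:3][O:2][S:4]C)c1ccco1`? O2 now bears S4 and C3, each through a single bond. S4 bears the methyl group and O2, and the defined configuration drawn at sulfur in the reactant has no counterpart in the drawn product. C1 is the new terminal methylene.

Barriers from the reactant at its lowest located minimum, in electronic energy, in the gas phase, on geometries optimised at B3LYP-D3(BJ)/def2-SVP.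

At B3LYP/def2-SVP this step's barrier is 14.2 kcal/mol, at B3LYP-D3(BJ)/def2-SVP 13.8 kcal/mol: a move by -0.4 kcal/mol.

The class's own record, 99 steps computed alike: a median move of -0.8 kcal/mol, eight of ten from -1.5 kcal/mol to +0.1 kcal/mol: this step lies inside that span.

In eight of ten or more of these steps the class's median, added to the barrier at B3LYP/def2-SVP, gave the barrier at B3LYP-D3(BJ)/def2-SVP to within 0.9 kcal/mol: on a next step of the class computed alike allow for that much.

On this step itself 14.2 kcal/mol with the median added gives 13.4 kcal/mol, 0.4 kcal/mol from the 13.8 kcal/mol at B3LYP-D3(BJ)/def2-SVP: within that allowance; with nothing added the two barriers lie 0.4 kcal/mol apart; this step is itself among the 99 steps counted. B3LYP-D3(BJ)/def2-SVP puts this step's barrier too low: on the same geometries ωB97M-V/def2-TZVP gives 25.6 kcal/mol.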